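`C[C:9]1=[CH:8]C[CH:3]=[CH:5]1.FC(F)[CH:1]=[O:2]`

Let's begin with what stays the same in both reactions. One partner is always the aldehyde `[O:2]=[CH:1]C(F)F`, whose carbonyl carbon C1 carries a difluoromethyl group. The other is always a five-membered ring with one double bond between C8 and C9 and another between C3 and C5. Here is the methyl case as drawn: `C[C:9]1=[CH:8]C[CH:3]=[CH:5]1.FC(F)[CH:1]=[O:2]>>C[C:9]1=[CH:5][C@@H:3]2C[C@H:8]1[C@H:1](C(F)F)[O:2]2`.

Which bonds change? Two bonds form, C8-C1 and C3-O2. C1-O2 drops to a single bond, and so do C8-C9 and C5-C3, while C9-C5 rises to a double bond. The reacting atoms close a ring of six at the transition state.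

So what differs? Only the group on C9: the methyl diene is `C[C:9]1=[CH:8]C[CH:3]=[CH:5]1` and the chloro diene is `Cl[C:9]1=[CH:8]C[CH:3]=[CH:5]1`. C9 forms neither of the new bonds, but it is directly joined to C8, the carbon that bonds to C1. C3 lies two bonds from C9, through C5. That leaves you with two questions. What happens to the barrier, and how do the two new bonds stand in each member?

Take the barrier. Unless something else is named, barriers are counted from the separated molecules and given in electronic energy, in the gas phase, at ωB97M-V/def2-TZVP//B3LYP-D3(BJ)/def2-SVP. In the calculation, from the methyl member to the chloro member the barrier in electronic energy above the separated molecules at ωB97M-V/def2-TZVP//B3LYP-D3(BJ)/def2-SVP in the gas phase goes up by 1.4 kcal/mol, from 11.2 kcal/mol to 12.6 kcal/mol.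

Now look at each transition state, beginning with C8-C1, the new bond at the carbon next to the changed group. Has it come further than C3-O2? Bond orders are Wiberg bond orders in the IAO basis and charges are IAO charges, at B3LYP-D3(BJ)/def2-SVP. Take the methyl diene: at the transition state of the methyl member, C3-O2 is less advanced than C8-C1. And with chlorine on C9? C8-C1 is further along than C3-O2 at the transition state of the chloro member.

What about the distances of those two bonds, and the charges on their four atoms? The two members are about the same in the C8-C1 distance, the C3-O2 distance, the charge on C8, the charge on C3, the charge on C1 and the charge on O2, all at the transition state. Where along the path do the two saddle points stand? The transition state is central in both members.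

Where does each step end? The methyl member gives `C[C:9]1=[CH:5][C@@H:3]2C[C@H:8]1[C@H:1](C(F)F)[O:2]2` and the chloro member gives `FC(F)[C@H:1]1[O:2][C@H:3]2[CH:5]=[C:9](Cl)[C@@H:8]1C2`, each with its group still on C9, now doubly bonded to C5. For the energy of that whole change, the reaction energy in electronic energy between the separate, relaxed molecules of the two sides at ωB97M-V/def2-TZVP//B3LYP-D3(BJ)/def2-SVP in the gas phase for the chloro member, -19.1 kcal/mol, is higher than that for the methyl member, -20.4 kcal/mol.

Now set the barriers you already have beside one further pair: the barrier in electronic energy above the separated molecules at B3LYP-D3(BJ)/def2-SVP in the gas phase for the chloro member, 7.8 kcal/mol, is higher than that for the methyl member, 6.5 kcal/mol.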